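Start with the drawing. In the diene `[CH2:4]=[CH:2][C:8](=[CH2:7])C(F)(F)F` the trifluoromethyl group sits on C8, right next to the methylene end C7; C2 carries a hydrogen and is bonded to the other methylene end, C4. The other molecule, `O=C1C=CC(=O)[C:3](Br)=[CH:1]1`, is a six-membered ring with two carbonyl groups. Its C3-C1 double bond has bromine on C3 and a hydrogen on C1, and each of these two carbons is bonded to a carbonyl carbon. Two bonds form, C4-C3 and C7-C1. C3-C1, C4-C2 and C8-C7 each drop to a single bond, and C2-C8 rises to a double bond. In the product `O=C1C=CC(=O)[C@:3]2(Br)[CH2:4][CH:2]=[C:8](C(F)(F)F)[CH2:7][C@H:1]12` a new six-membered ring runs C1, C7, C8, C2, C4, C3, with bromine still on C3 and the trifluoromethyl group still on C8.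

As drawn, from left to right, this step is a Diels-Alder reaction.

At the saddle point the reacting atoms form a ring of six atoms, and the shape is exo. That saddle point and the minima on both sides were optimised at B3LYP-D3(BJ)/def2-SVP; the other two levels are single points on those structures. Open questions for my notes: how high is the barrier at each level, what is the reaction energy at each, and how large is the shift against the level of the optimisation?

Energies are given in electronic energy at B3LYP-D3(BJ)/def2-SVP in the gas phase, unless something else is named, and a barrier is counted from the separated molecules. Begin with the level of the optimisation, where the calculation gives a barrier of 9.9 kcal/mol in electronic energy above the separated molecules at B3LYP-D3(BJ)/def2-SVP in the gas phase. The step as a whole comes to a -47.6 kcal/mol reaction energy in electronic energy between the separate, relaxed molecules of the two sides at B3LYP-D3(BJ)/def2-SVP in the gas phase.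

Next in line is M06-2X/6-31G(d). Its single points yield a barrier of 13.2 kcal/mol in electronic energy above the separated molecules at M06-2X/6-31G(d)//B3LYP-D3(BJ)/def2-SVP in the gas phase. For the two sides of the step they yield a -51.6 kcal/mol reaction energy in electronic energy between the separate, relaxed molecules of the two sides at M06-2X/6-31G(d)//B3LYP-D3(BJ)/def2-SVP in the gas phase. Going from B3LYP-D3(BJ)/def2-SVP to M06-2X/6-31G(d)//B3LYP-D3(BJ)/def2-SVP, in electronic energy in the gas phase, raises the barrier, counted from the separated molecules, by 3.3 kcal/mol.

The last set of single points has a barrier of 18.2 kcal/mol in electronic energy above the separated molecules at ωB97X-D/def2-TZVP//B3LYP-D3(BJ)/def2-SVP in the gas phase. The step as a whole here comes to a -46.9 kcal/mol reaction energy in electronic energy between the separate, relaxed molecules of the two sides at ωB97X-D/def2-TZVP//B3LYP-D3(BJ)/def2-SVP in the gas phase. Going from B3LYP-D3(BJ)/def2-SVP to ωB97X-D/def2-TZVP//B3LYP-D3(BJ)/def2-SVP, in electronic energy in the gas phase, raises the barrier, counted from the separated molecules, by 8.3 kcal/mol.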